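`[N-:4]=[N+:1]=[O:6].Clc1ccccc1C[C:3]#[CH:8]`

O6-C3 and N4-C8 are the two bonds to make in `[N-:4]=[N+:1]=[O:6].Clc1ccccc1C[C:3]#[CH:8]>>Clc1ccccc1C[c:3]1[o:6][n:1][n:4][cH:8]1`. The step drawn here, read from left to right, is a 1,3-dipolar cycloaddition of nitrous oxide to an alkyne. Nitrous oxide is drawn as a chain of three atoms, with N1 in the middle between N4 and O6, a formal minus charge on N4 and a formal plus charge on N1. The reacting ends of the chain are its two outer atoms. In the alkyne, C3 is the carbon that takes O6. It bears a methylene group, and that methylene links to a benzene ring with a chlorine on the ring carbon next door. C8 is the terminal alkyne carbon that takes N4, and it bears one hydrogen. O6-N1 drops to a single bond. C3-C8 is drawn triple in the alkyne and double in the product. The product is a neutral five-membered ring, running C3, O6, N1, N4, C8 and back to C3, with the chlorobenzyl group on C3. The structures are the gas-phase ones throughout, and a solvent model is laid on them in single-point calculations; barriers are heights above the separated molecules; the barriers told here are electronic energies, all at B3LYP-D3(BJ)/def2-SVP. From a conductor-like polarizable continuum model of acetonitrile to the SMD (solvation model based on density) continuum model of acetonitrile this step's barrier goes from 24.1 kcal/mol to 23.0 kcal/mol: the change of model shifts the barrier by -1.1 kcal/mol. Looking at all 99 counted steps of this class, eight of ten shifts lie from -1.2 kcal/mol to -0.7 kcal/mol, around a median of -1.1 kcal/mol; this step, itself counted, lies within that span. For a further step that belongs to this class, to get the barrier in the SMD model of acetonitrile, take 1.1 kcal/mol off the one in the conductor-like model of acetonitrile; the margin that goes with the estimate is 0.4 kcal/mol, the farthest that the span runs from its median; that margin is on the change of model alone. Put to this step, the rule gives 24.1 kcal/mol less 1.1 kcal/mol, or 23.0 kcal/mol: to the tenth the barrier computed in the SMD model of acetonitrile; with nothing taken off the gap would be 1.1 kcal/mol.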